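Study notes, one step to keep for later: `c1ccc([N+:8](=[CH2:5])[O-:7])cc1.Brc1ccc([C:2]#[CH:3])cc1>>Brc1ccc([C:2]2=[CH:3][O:7][N:8](c3ccccc3)[CH2:5]2)cc1`.

The first thing the forecaster reasoned was that the linear alkyne would have to bend at both carbons. As drawn, from left to right, this step is a 1,3-dipolar cycloaddition of a nitrone to an alkyne. Partner A is `[CH2:5]=[N+:8]([O-:7])c1ccccc1`, which bears C5, O7 and N8, and partner B is `[CH:3]#[C:2]c1ccc(Br)cc1`, which bears C2 and C3.

Reading the drawing: C5 is the methylene end of the nitrone, joined to N8 by a double bond. O7 sits on N8, and N8 also carries the phenyl ring. C2 is the alkyne carbon that bears the bromophenyl group, and C3 is the terminal carbon. Two bonds form, C5-C2 and O7-C3, while C5-N8 drops to a single bond and C2-C3 drops from a triple to a double bond. A ring of five atoms closes.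

Back to the forecaster, starting with the height of the barrier. The forecaster reasoned that conjugation of the nitrone with the phenyl ring on nitrogen would raise the barrier. The bromophenyl group was expected to activate the alkyne slightly, and that effect was expected to be small. Losing translational and rotational entropy on bringing two molecules together should add to the free-energy barrier. From these points the forecaster judged how high the barrier would be.

Next came the transition state. The forecaster reasoned that the nitrone carbon was the softer and less electronegative end. It also reasoned that the alkyne carbon bearing the aryl group would better stabilise developing bonding. The carbon-carbon bond was expected to form ahead of the carbon-oxygen bond, so C5-C2 should be the shorter distance and O7-C3 the longer one. Both distances were expected to stay beyond final bond lengths, and the alkyne was expected to be clearly bent. The forecaster concluded that the transition state would be central.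

Now to the calculation. Unless something else is named, an energy here is a free energy (harmonic, 1 atm) at ωB97M-V/def2-TZVP on geometries from B3LYP-D3(BJ)/def2-SVP in the gas phase and a barrier is counted from the separated molecules. The climb comes out as a 22.6 kcal/mol barrier at ωB97M-V/def2-TZVP//B3LYP-D3(BJ)/def2-SVP in the gas phase, in free energy (harmonic, 1 atm), above the separated molecules. The blind forecast of 27.0 kcal/mol for the barrier in free energy (harmonic, 1 atm) above the separated molecules at ωB97M-V/def2-TZVP//B3LYP-D3(BJ)/def2-SVP in the gas phase lies 4.4 kcal/mol over the calculated value. For the whole step, the computed balance is a reaction energy of -36.5 kcal/mol at ωB97M-V/def2-TZVP//B3LYP-D3(BJ)/def2-SVP in the gas phase, in free energy (harmonic, 1 atm), between the separate, relaxed molecules of the two sides.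

Two frontier pairings are open to the partners, with a gap of 4.8 eV from the HOMO of partner A to the LUMO of partner B at B3LYP-D3(BJ)/def2-SVP beside a gap of 5.0 eV from the HOMO of partner B to the LUMO of partner A at B3LYP-D3(BJ)/def2-SVP.

On to the saddle point, which has a single imaginary frequency of 405i cm-1. In the optimised structure the carbon-carbon contact has C5-C2 measuring 2.26 Å at the transition state. The forecast of 2.20 Å for C5-C2 is 0.06 Å shorter than the calculated value and counts as a hit. The carbon-oxygen contact has O7-C3 measuring 2.04 Å. The forecast of 2.35 Å for O7-C3 is 0.31 Å longer than the calculated value. For scale, the finished ring has C5-C2 measuring 1.51 Å at the product end of the path and O7-C3 measuring 1.35 Å.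

Lengths alone leave the electrons out, so bond orders and charges come next. By bond order is meant the Wiberg bond order in the IAO basis, by charge the IAO charge, at B3LYP-D3(BJ)/def2-SVP. The bond order of C5-C2 at the transition state, 0.29, is smaller than that of O7-C3, 0.35. The guess that C5-C2 would be the shorter contact and form ahead of O7-C3 does not hold. For the bonds the partners brought along, the saddle point has a C5-N8 bond order of 1.40 at the transition state, a C2-C3 bond order of 2.45 and an N8-O7 bond order of 1.20. On the charge side, partner A has given up 0.05 e of charge at the transition state, and partner B has taken up 0.05 e of charge at the transition state.

Last question: where on the path does the saddle point sit? The path runs in one stage, and along the path C5-C2 and O7-C3 change together. C5-C2 has covered 29% of the way to its product bond order at the transition state, and O7-C3 has covered 32% of the way to its product bond order. The two forming bonds have made 30% of their change in bond order on average. The blind forecast that the transition state would be central does not hold: this is an early transition state.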